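`C/[C:7](C(=[OH+])[CH:2]=[CH2:6])=[CH:8]\C(F)(F)F`

The carbon that carries the protonated oxygen stands between two carbon-carbon double bonds. On one side lies a vinyl group, in which C2 is doubly bonded to the methylene end C6. On the other side, C7 bears a methyl group and is doubly bonded to C8, and C8 bears a trifluoromethyl group and one hydrogen. The formal positive charge of the reactant is drawn on oxygen. The step as drawn is `C/[C:7](C(=[OH+])[CH:2]=[CH2:6])=[CH:8]\C(F)(F)F>>C[C:7]1=C(O)[CH+:2][CH2:6][C@@H:8]1C(F)(F)F`. As drawn, from left to right, this step is a Nazarov cyclisation.

The two outer carbons of this chain, C6 and C8, are the atoms that become joined, and C6-C8 forms. C6-C2 drops to a single bond, and C7-C8 drops to a single bond. The drawn product has a five-membered ring. In that ring, the oxygen is a hydroxy group on a ring carbon that is doubly bonded to C7, and the formal positive charge is drawn on C2.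

How high is the saddle point between these two structures? From which starting point is that height counted? What happens to the number when the geometries stay and the level of theory changes? And where does the step lead?

For the count that follows, energies are given in electronic energy at ωB97M-V/def2-TZVP//B3LYP-D3(BJ)/def2-SVP in the gas phase, unless something else is named, and a barrier is counted from the reactant at its lowest located minimum. In the calculation, the closure of C6-C8 has a 14.4 kcal/mol barrier in electronic energy above the reactant at its lowest located minimum at ωB97M-V/def2-TZVP//B3LYP-D3(BJ)/def2-SVP in the gas phase.

Both reacting ends belong to one cation, and the path itself begins at a minimum of its own, which is a second starting point. From it the calculation yields a 13.6 kcal/mol barrier in electronic energy above the minimum at the reactant end of the path at ωB97M-V/def2-TZVP//B3LYP-D3(BJ)/def2-SVP in the gas phase.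

The next variation concerns the level of theory alone. Keeping the structures of the saddle point and of the minima on both sides as B3LYP-D3(BJ)/def2-SVP gave them, the barrier in electronic energy above the reactant at its lowest located minimum in the gas phase is 14.2 kcal/mol at B3LYP-D3(BJ)/def2-SVP, 15.1 kcal/mol at B3LYP/6-31G(d), 14.6 kcal/mol at M06-2X/6-31G(d), 12.3 kcal/mol at PBE0-D3(BJ)/def2-TZVP and 14.4 kcal/mol at ωB97M-V/def2-TZVP. Each of these numbers can also be set against the level that supplied the geometries. For the first comparison, going from B3LYP-D3(BJ)/def2-SVP to B3LYP/6-31G(d)//B3LYP-D3(BJ)/def2-SVP, in electronic energy in the gas phase, moves the barrier, counted from the reactant at its lowest located minimum, by 0.9 kcal/mol, which counts as about the same. For the second, going from B3LYP-D3(BJ)/def2-SVP to M06-2X/6-31G(d)//B3LYP-D3(BJ)/def2-SVP, in electronic energy in the gas phase, moves the barrier, counted from the reactant at its lowest located minimum, by 0.4 kcal/mol, which counts as about the same. For the third, going from B3LYP-D3(BJ)/def2-SVP to PBE0-D3(BJ)/def2-TZVP//B3LYP-D3(BJ)/def2-SVP, in electronic energy in the gas phase, lowers the barrier, counted from the reactant at its lowest located minimum, by 1.9 kcal/mol.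

The step leads to the ring-closed cation. It shows a reaction energy of -17.3 kcal/mol in electronic energy between the minima at the two ends of the path at ωB97M-V/def2-TZVP//B3LYP-D3(BJ)/def2-SVP in the gas phase. It also shows a reaction energy of -16.5 kcal/mol in electronic energy between the minima at the two ends of the path at B3LYP-D3(BJ)/def2-SVP in the gas phase.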